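I begin with the drawings: `[C-:10]#[O+:7].[H]/N=C\[C:13](=O)[N:5](N)O>>[H]/N=C\[C:13](=O)[C:10](=[O:7])[N:5](N)O` is the first reaction and `C=[CH:1][C:2](=[O:11])/[CH:4]=[CH:8]/N>>C=[CH:1][C@H:8](N)[CH:4]=[C:2]=[O:11]` is the second reaction.

I take the first reaction now. Two molecules stand on the left. One is carbon monoxide. C10 is bound to O7 by a triple bond, with a negative charge drawn on C10 and a positive charge on O7. The other molecule is `[H]/N=C\[C:13](=O)[N:5](N)O`, and I read it from the left. An imine comes at the end: a nitrogen with its hydrogen, double-bonded to a carbon with one hydrogen. That imine carbon is joined to C13. C13 carries a doubly bound oxygen, so it is a carbonyl carbon. C13 is also joined to N5. N5 bears an amino group and a hydroxy group. I call this molecule the amide, with C13 as its carbonyl carbon and N5 as its nitrogen.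

Now the right side. One molecule stands there. C10 sits between C13 and N5, so carbon monoxide has gone into the link between those two atoms. I call this the insertion. I write the changes down one by one. C13-C10 forms. N5-C10 forms. N5-C13 breaks. C10-O7 goes from triple to double as drawn. That makes two bonds formed and one broken. The charges on C10 and O7 are gone, and the product is drawn neutral. The rest stays as it was: the imine, the oxygen on C13, the amino and hydroxy groups on N5. What is new is a carbonyl at C13 joined directly to a carbonyl at C10. The chain now holds one extra carbon. At the transition state, C13, C10 and N5 form a three-membered ring. C10-O7 lies outside it. In the calculation the insertion is a single reaction step with one saddle point.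

All barriers here stand at ωB97M-V/def2-TZVP on geometries from B3LYP-D3(BJ)/def2-SVP in the gas phase; the first reaction's barriers are counted from the separated molecules, the second's from the minimum at the reactant end of the path. Temperature 298.15 K; zero-point and thermal terms from a frequency calculation at B3LYP-D3(BJ)/def2-SVP. The barrier of the first reaction, kind by kind, in kcal/mol: 55.5 (electronic energy), 55.9 (with zero-point energy), 54.9 (enthalpy), 66.3 (free energy, harmonic, 1 atm), 64.6 (free energy, low modes after Grimme, 1 M).

On to the second reaction. One molecule goes in, and I read it along its chain. A methylene end is double-bonded to C1. C1 is joined to C2. C2 is a carbonyl carbon, with O11 as its oxygen. C2 is also joined to C4. C4 is double-bonded to C8, and C8 carries an amino group. So this is a ketone with two arms: a vinyl group on one side and an aminovinyl group on the other. I call it the ketone.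

On the right, the vinyl group has left C2 and stands on C8. I call this the vinyl shift. C8-C1 forms. C2-C1 breaks. That makes one bond formed and one broken, and every atom stays in the one molecule. C2-C4 rises to a double bond. C4-C8 drops to a single bond. C2 now stands between C4 and O11 with a double bond on each side, so the chain ends as a ketene. C8 now bears a hydrogen, the amino group, the vinyl group and C4. It is drawn as a stereocentre. The methylene end keeps its double bond to C1 throughout. What is new is the ketene end and the stereocentre at C8. At the transition state, C1, C2, C4 and C8 form a four-membered ring. C2-O11 lies outside it. In the calculation the vinyl shift is also a single reaction step with one saddle point.

The barrier of the second reaction, kind by kind, in kcal/mol: 67.1 (electronic energy), 65.1 (with zero-point energy), 64.8 (enthalpy), 65.7 (free energy, harmonic, 1 atm), 65.7 (free energy, low modes after Grimme, 1 M).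

I go back to the left side of each arrow and count species: two in the first drawing, one in the second.

From 1 atm to 1 M: the first reaction's free-energy barrier, in which two molecules become one saddle point, falls by 1.9 kcal/mol at 298.15 K (RT ln 24.46); the second reaction's, in which one species goes in, stays as it is. What is left of the last step once the standard state is set aside, +0.2 in the first reaction and 0.0 kcal/mol in the second, is the low modes' treatment after Grimme.

Now the insertion and the vinyl shift stand side by side: two molecules go into the first reaction, one into the second reaction; in neither is a hydrogen among the atoms whose bonds form or break. The drawings differ in much else. The amide has three nitrogens and the ketone has one. Carbon monoxide brings a triple bond into the first drawing, and the second drawing holds double and single bonds throughout. The insertion forms two bonds and breaks one, while the vinyl shift forms one and breaks one. They also share some things. Each ends as one molecule on the right. Each ends with a carbonyl carbon or ketene carbon bound to oxygen. Each has a ring of labelled atoms at its transition state, with one changing bond outside that ring.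

Taking the insertion and the vinyl shift in turn, zero-point energy shifts the second reaction's barrier by -2.0 and the first reaction's by +0.4 kcal/mol; 2.4 kcal/mol lies between the two steps, and the lower one is the second reaction's.

For the insertion with its three-membered ring and the vinyl shift with its four-membered ring, the second reaction's barrier is the higher in both: by 11.6 kcal/mol in electronic energy and by 1.1 kcal/mol in free energy (low modes after Grimme, 1 M), a gap narrower by 10.5 kcal/mol.

One drawing joins carbon monoxide into a chain, and the other rearranges a chain in place. Step by step, the first reaction's barrier less the second's changes by +2.4 with zero-point energy, by -0.7 on the way to enthalpy, by +10.5 on the way to free energy and by -1.7 kcal/mol in the last step: together +10.5 kcal/mol, from -11.6 kcal/mol in electronic energy to -1.1 kcal/mol in free energy (low modes after Grimme, 1 M). The largest of the four parts is that of the step to free energy; the parts of the step to free energy and of the last step have opposite signs.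

Beside the two drawings, with carbon monoxide meeting the amide in one and the ketone alone in the other, from enthalpy to free energy (harmonic, 1 atm) the first reaction's barrier shifts by +11.4 and the second reaction's by +0.9 kcal/mol; 10.5 kcal/mol lies between the two steps, and the higher one is the first reaction's.

At the saddle point of the first reaction, carbon monoxide and the amide are one structure. The first reaction: translation +10.5, rotation +2.9, vibrations -2.0 kcal/mol: together the step of +11.4 kcal/mol from enthalpy to free energy (harmonic, 1 atm).

The ketone is one molecule on the left and still one structure at its saddle point. The second reaction: translation 0.0, rotation +0.1, vibrations +0.8 kcal/mol: together the step of +0.9 kcal/mol from enthalpy to free energy (harmonic, 1 atm).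

With carbon monoxide arriving from outside and the ketone staying one piece, of the two steps from enthalpy to free energy, the motion of whole molecules (translation and rotation) gives +13.4 in the first reaction and +0.1 kcal/mol in the second reaction: in the first reaction the vibrations give back a part of what the lost motion costs.

For my pair, with carbon monoxide joining the amide in one drawing and the ketone rearranging alone in the other, as in 100 of 100 pairs of this kind, the reaction from two molecules has the higher step from enthalpy to free energy. Two molecules that move and turn freely become one structure at the saddle point; motions of whole molecules become vibrations, entropy is lost, and at 298.15 K that loss raises the free-energy barrier.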